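`C[O:7][C@:9]1(C)[N:3]=[N:6]1`

Start with the bonds to break and to make, C9-N3, C9-N6 and N3-N6, in `C[O:7][C@:9]1(C)[N:3]=[N:6]1>>C[O:7][C:9]C.[N:3]#[N:6]`. As drawn, from left to right, this step is a loss of dinitrogen from a diazirine to a carbene.

What is the reactant? `C[O:7][C:9]1(C)[N:3]=[N:6]1` is a three-membered ring of C9, N3 and N6, and N3-N6 is its double bond. What sits on C9? You can count four bonds: two go to the ring nitrogens, one goes to O7, the oxygen of a methoxy group, and one goes to a methyl group. Each of N3 and N6 is bonded to C9 and to its nitrogen partner, and neither carries any other group. You will find no hydrogen on a ring atom and no formal charge anywhere in the drawing.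

Which bonds go? C9-N3 breaks and C9-N6 breaks, so the ring opens and is gone. Which new connection appears? None: the arrow pairs no atom with a fresh partner. What happens to the two nitrogens? N3-N6 rises to a triple bond, and that pair departs as `N#N`, bonded to nothing else. What remains at carbon? In `C[C:9][O:7]C`, C9 bears two groups, the methoxy group through O7 and the methyl group, and it has no bond to nitrogen. Do the hydrogens take part? Every hydrogen stays on its own carbon. One molecule stands on the left of the arrow and two stand on the right.

The geometries come from B3LYP-D3(BJ)/def2-SVP; the barriers, electronic energies in the gas phase, count from the reactant at its lowest located minimum. Between B3LYP-D3(BJ)/def2-SVP and B3LYP-D3(BJ)/def2-TZVP this step's barrier moves by -3.7 kcal/mol: from 27.5 kcal/mol to 23.8 kcal/mol. For that change the class's median is -4.3 kcal/mol over 53 steps computed alike; eight of ten lie between -5.3 kcal/mol and -3.4 kcal/mol; this step lies inside that span. For a next step of this class computed alike: add the class's median to the barrier at B3LYP-D3(BJ)/def2-SVP and allow for 1.0 kcal/mol: in eight of ten or more of these steps the sum lay that near the barrier at B3LYP-D3(BJ)/def2-TZVP. This step's own sum, 23.2 kcal/mol, misses its barrier at B3LYP-D3(BJ)/def2-TZVP by 0.6 kcal/mol: within the allowance; without the median added the miss is 3.7 kcal/mol; this step is itself among the 53 steps counted.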